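`C1C[N+:4]([O-:5])=[CH:8]C1.COC(=O)C[C:1]#[CH:7]`

The ring of atoms in which the bonds change has five members, C1, C7, C8, N4 and O5, in this reaction: `C1C[N+:4]([O-:5])=[CH:8]C1.COC(=O)C[C:1]#[CH:7]>>COC(=O)C[C:1]1=[CH:7][C@@H:8]2CCC[N:4]2[O:5]1`. One molecule is a ring of five atoms, one nitrogen and four carbons. Its nitrogen, N4, has a positive charge, carries the negatively charged O5 and is doubly bonded to C8. C8 carries one hydrogen and a ring methylene. The other molecule is a small methyl ester that ends in a carbon-carbon triple bond. C7 is the end carbon of that triple bond and carries a hydrogen, while C1 carries a methylene group that bears the ester group. C8-C7 forms, joining the ring carbon to the end carbon, and O5-C1 forms, joining the oxygen to the inner carbon. In the same step C8-N4 drops to a single bond and C7-C1 drops from a triple to a double bond. The product holds a new ring of five atoms. It shares N4 and C8 with the old ring. C8 is now a stereocentre, and N4 and O5 carry no formal charge.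

A card (a summary in numbers, counted over reactions of one class) of this reaction's class rests on 55 reactions that we have computed ourselves; each is, as drawn, a 1,3-dipolar cycloaddition of a nitrone to an alkyne; these reactions all pair a nitrone with a terminal alkyne; of each the card counts the path that bonds the substituted carbon of the alkyne to the oxygen end of the dipole. All energies here are electronic, at ωB97M-V/def2-TZVP//B3LYP-D3(BJ)/def2-SVP in the gas phase, and a barrier is measured from the separated molecules. The barriers on the card centre on a median of 10.6 kcal/mol and, for eight of ten, stay between 8.0 kcal/mol and 12.7 kcal/mol. Tried on its own members, each left out in turn, the median of the others misses the calculated barrier by 1.5 kcal/mol on the mean; 67% of these estimates lie within two kcal/mol. Estimated from the other members alone, this reaction's barrier is 10.6 kcal/mol. This reaction's barrier from the calculation itself is 9.4 kcal/mol. This reaction's barrier falls inside the span of eight of ten of the card's barriers. The estimate came out 1.2 kcal/mol too high, a miss about as large as the card's mean error of 1.5 kcal/mol. At the saddle point, C8-C7 spans 2.13 Å to 2.20 Å over the card's middle eight tenths, is estimated at 2.16 Å and calculated at 2.15 Å; O5-C1 spans 2.07 Å to 2.24 Å over the card's middle eight tenths, is estimated at 2.16 Å and calculated at 2.12 Å.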